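At the reactant end of the path no bond has started to change, and the molecule is the ring `F[C:6]1=[CH:2][C:9](=[O:4])[C:5](=[O:10])[O:8]1`. The step as drawn runs `F[C:6]1=[CH:2][C:9](=[O:4])[C:5](=[O:10])[O:8]1>>F[C:6]([CH:2]=[C:9]=[O:4])=[O:8].[C-:5]#[O+:10]`. The step drawn here, read from left to right, is a loss of carbon monoxide from a furan-2,3-dione to an alpha-oxoketene.

The ring of the reactant has five atoms: O8, C5, C9, C2 and C6. O8 is the ring oxygen, bonded to C5 and to C6. C5 carries the oxygen O10 as a carbonyl group, which places the ring oxygen and a carbonyl oxygen on one carbon. C9, the neighbour of C5, carries the second carbonyl oxygen, O4, and the two carbonyl groups stand on adjacent ring carbons. C2 bears the one hydrogen of the molecule and is joined to C9 by a single bond and to C6 by a double bond. C6 bears the fluorine atom, next to the ring oxygen.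

Two bonds break, O8-C5 and C5-C9, and these are the two ring bonds of C5. C5 departs with O10 still attached, as carbon monoxide, `[C-:5]#[O+:10]`, and in this fragment C5-O10 rises to a triple bond. No bond forms between atoms that were unbonded in the reactant; each remaining change is one of bond order. What stays behind is the open chain `F[C:6]([CH:2]=[C:9]=[O:4])=[O:8]`, in which C6, C2 and C9 are joined in a row. At one end of that row, O8-C6 rises to a double bond, and the former ring oxygen becomes the carbonyl oxygen of an acyl fluoride group on C6. In the middle, C2-C6 drops to a single bond and C9-C2 rises to a double bond. C9 now has double bonds to C2 and to O4, which is the ketene unit of the product. O4-C9 is drawn as a double bond on both sides of the arrow. C2 keeps its hydrogen and C6 keeps its fluorine on both sides as well.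

At B3LYP-D3(BJ)/def2-SVP in the gas phase: electronic energies, counted from the minimum at the reactant end of the path; a bond's progress is the share made of its change in Wiberg bond order between the path's two ends. The step has a barrier of 14.6 kcal/mol and a reaction energy of +2.7 kcal/mol. The saddle point in numbers: O8-C5 2.13 Å (bond order 0.20) and C5-C9 1.89 Å (bond order 0.50). At the saddle point the two breaking bonds have come 61% of their way on the mean; its class, 158 steps computed alike, has a median of 69%, with eight of ten from 65% to 74%: this step lies under the lower end of that span. These steps split at their median reaction energy, +18.8 kcal/mol: the less uphill half has its saddle points at a median of 67%, the other half at 72%: in this class the bonds have come less far at the saddle points of the less uphill steps; this step is of the less uphill half. From class to class: of the 87 classes computed alike, the third whose median reaction energies are the most downhill (-107.9 kcal/mol to -31.5 kcal/mol) has its classes' saddle points at a median of 27%, the middle third 39%, the third at the uphill end (-9.5 kcal/mol to +39.7 kcal/mol) 51%; this step's class, at +18.8 kcal/mol, is of the last third; for related steps textbooks know this direction, the more downhill the earlier the saddle point, as the Hammond postulate. Over the steps of this step's class the bond in O8-C5's place is the further along at the saddle point in 78 of every 100, the one in C5-C9's place in 0; in 22 the two are level or no call can be made; in this step O8-C5 is the further along. On a next step of this step's class allow for 5 points to either side of the class's median: eight of ten or more of its steps lie within that; less far the less uphill that next step is. B3LYP-D3(BJ)/def2-SVP puts this step's reaction energy too high: on the same geometries ωB97M-V/def2-TZVP gives -3.5 kcal/mol. In electronic energy the step is therefore downhill, not uphill. At ωB97M-V/def2-TZVP the median reaction energy for this step's class would be about +12 kcal/mol in place of +18.8 kcal/mol.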